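The question is what happens in `C/[CH:3]=[CH:6]\N.C=[CH:4][NH:8]O>>C=[CH:4][C@@H:3](C)[C@@H:6](N)[NH:8]O`, and how far its barrier differs between two kinds of calculation on one set of geometries.

A carbon-carbon bond forms, a carbon-nitrogen bond forms, a carbon-nitrogen bond breaks and a carbon-carbon double bond becomes a single bond: this step and the other members of its class, steps that start from two molecules, taken from a public data set and computed anew, share this pattern of bonds. In the steps of one class the same bonds change and the same ones share an atom; the members have at most 10 non-hydrogen atoms.

The bonds at stake are C3-C4 and C6-N8, which form, and N8-C4, which breaks, and C6-C3 drops to a single bond. The molecule `C/[CH:3]=[CH:6]\N` is an enamine: its double bond joins C3 and C6, C3 carries a methyl group and one hydrogen, and C6 carries an amino group and one hydrogen, with methyl and amino drawn on the same side of the double bond. The molecule `C=[CH:4][NH:8]O` is a hydroxylamine: N8 carries one hydrogen and a hydroxyl group, and its third bond goes to C4, the inner carbon of a vinyl group. C4 bears one hydrogen and is double-bonded to a terminal methylene carbon. At the saddle point the reacting atoms C3, C4, N8 and C6 form a ring of four atoms. In the product `C=[CH:4][C@@H:3](C)[C@@H:6](N)[NH:8]O` the new C3-C4 bond gives C3 a vinyl group beside its methyl group, and the new C6-N8 bond gives C6 a hydroxyamino group beside its amino group; C3 and C6 are stereocentres as drawn.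

Geometries from B3LYP-D3(BJ)/def2-SVP; on them electronic energies in the gas phase, barriers from the separated molecules. At M06-2X/def2-TZVP this step's barrier is 51.5 kcal/mol, at ωB97M-V/def2-TZVP 50.0 kcal/mol: a move by -1.5 kcal/mol. The class's own record, 217 steps computed alike: a median move of -0.9 kcal/mol, eight of ten from -2.0 kcal/mol to +0.2 kcal/mol: this step lies inside that span. Here the allowance outweighs the class's median move, -0.9 kcal/mol; for a next step computed alike expect the barrier at ωB97M-V/def2-TZVP within 1.1 kcal/mol of its barrier at M06-2X/def2-TZVP plus the class's median: it held in eight of ten or more of these steps. If nothing is added, this step's barrier at M06-2X/def2-TZVP is 1.5 kcal/mol off the one at ωB97M-V/def2-TZVP; the class's median added gives a sum of 50.6 kcal/mol, 0.6 kcal/mol away: within the allowance. The 217 steps counted include this step.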